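How far apart do two kinds of calculation put the barrier of this step, and what do I allow for on the next one of its class?

Begin with the groups at the reacting atoms as drawn in `[O:5]=[CH2:1].[H]/N=[CH:2]\[CH:6]=C=C>>[H]/N=[CH:2]\[O:5][CH2:1][CH:6]=C=C`: C1 bears two hydrogens and a double bond to O5, and C2 bears one hydrogen, a doubly bonded nitrogen with its own hydrogen, and C6. A carbon-carbon bond forms, a carbon-oxygen bond forms, a carbon-carbon bond breaks and a carbon-oxygen double bond becomes a single bond: this pattern the step shares with the other members of its class, steps that start from two molecules, all from a public data set, all recomputed alike. The class takes in which changing bonds share an atom and leaves out all else in a structure; in size the members go up to 10 non-hydrogen atoms.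

One molecule is formaldehyde, `[CH2:1]=[O:5]`. The other, `[H]/N=[CH:2]\[CH:6]=C=C`, is an imine joined through C2 to an allene: C6 bears one hydrogen and a double bond to the central allene carbon, and the far end of the allene is a methylene group. Neither molecule has a ring or a formal charge as drawn. C2-C6, the single bond from the imine carbon to the allene, breaks, and C1-O5 drops to a single bond. C1-C6 forms and C2-O5 forms. At the saddle point C1, O5, C2 and C6 are the four atoms of a ring. The product, `[H]/N=[CH:2]\[O:5][CH2:1][CH:6]=C=C`, has O5 as a bridge between C1 and C2; C2 now bears O5 and its imine nitrogen, C1 is a methylene group between O5 and C6, and C6 now bears C1.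

Gas phase, electronic energies, barriers from the separated molecules; the geometries come from B3LYP-D3(BJ)/def2-SVP. The barrier of this step: 65.2 kcal/mol at B3LYP-D3(BJ)/def2-SVP; 70.8 kcal/mol at ωB97M-V/def2-TZVP; the move, +5.6 kcal/mol. In its class, 73 steps computed alike, the same change comes to +3.8 kcal/mol in the median and to between +2.1 kcal/mol and +5.8 kcal/mol in eight of ten: this step lies inside that span. For a next step of this class computed alike, add the class's median to its barrier at B3LYP-D3(BJ)/def2-SVP and allow 2.0 kcal/mol either way for the barrier at ωB97M-V/def2-TZVP: of the steps counted, eight of ten or more bear that out. With nothing added this step's barriers at B3LYP-D3(BJ)/def2-SVP and at ωB97M-V/def2-TZVP lie 5.6 kcal/mol apart; the sum with the median, 69.0 kcal/mol, is 1.8 kcal/mol off, within the allowance. This step is itself among the 73 steps counted.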